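`CC(C)/[CH:6]=[S+:8]/[O-:4].C/[CH:3]=[CH:5]/C=O>>CC(C)[C@@H:6]1[S:8][O:4][C@H:3](C)[C@H:5]1C=O`

`CC(C)/[CH:6]=[S+:8]/[O-:4].CS(=O)(=O)/[CH:5]=[CH:3]/C>>CC(C)[C@@H:6]1[S:8][O:4][C@H:3](C)[C@H:5]1S(C)(=O)=O`

Read from left to right, both reactions drawn here are of one class: each is a 1,3-dipolar cycloaddition of a sulfine (a thiocarbonyl oxide) to an alkene.

Notes to self. What stays the same in both reactions: the dipole is the sulfine, with C6 double-bonded to a positively charged S8 that also carries the negatively charged O4, and with an isopropyl group and a hydrogen on C6. The alkene partner keeps one end unchanged as well: C3 bears a methyl group and a hydrogen, and it is double-bonded to C5, which carries a hydrogen. In both the formyl member and the methylsulfonyl member, two new bonds form: C6-C5 and O4-C3. C6-S8 drops to a single bond and C5-C3 drops to a single bond; no bond is drawn as breaking. The one group that changes stands directly on C5, an atom that picks up a new bond. In the formyl member it is a formyl group, attached through its carbon. In the methylsulfonyl member it is a methylsulfonyl group, attached through its sulfur, which also carries two oxygens and a methyl group. Each product is a saturated five-membered ring of C6, S8, O4, C3 and C5, with the isopropyl group on C6, the methyl group on C3 and the formyl or methylsulfonyl group on C5.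

No lower barrier is named where the two lie within 1.0 kcal/mol; the two barriers have one kind of zero: the separated molecules; the geometries come from B3LYP-D3(BJ)/def2-SVP for both levels; every barrier below is an electronic energy in the gas phase.

The barriers at M06-2X/def2-TZVP are 15.5 kcal/mol for the formyl member and 14.5 kcal/mol for the methylsulfonyl member; at 1.0 kcal/mol apart the two are too close to call.

At ωB97M-V/def2-TZVP one finds a barrier of 15.7 kcal/mol for the formyl member and of 14.2 kcal/mol for the methylsulfonyl member: the two lie 1.5 kcal/mol apart, and the methylsulfonyl member has the lower barrier.

Between M06-2X/def2-TZVP and ωB97M-V/def2-TZVP the two barriers move by +0.2 kcal/mol (the formyl member) and -0.3 kcal/mol (the methylsulfonyl member); the methylsulfonyl member's barrier less the formyl member's makes a gap of -1.0 kcal/mol before the change and of -1.5 kcal/mol after, a move of 0.5 kcal/mol.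

For the 481 pairs counted in this class, which 378 reactions make up, by size, the median move is 0.3 kcal/mol for a barrier and 0.2 kcal/mol for a gap, and eight gaps of ten move by 0.4 kcal/mol or less; among the 337 pairs with a called gap at M06-2X/def2-TZVP the order is the same at ωB97M-V/def2-TZVP for 320, the other way round for none and too close to call for 17; this pair is among those counted.

Should a further pair of this class come up, the gap at ωB97M-V/def2-TZVP is estimated as the gap at M06-2X/def2-TZVP, plus or minus 0.4 kcal/mol in eight cases of ten; against a gap's 0.2 kcal/mol, a barrier's own median move is 0.3 kcal/mol: more, but not twice as much; what is counted is how the change of level carries through a pair, not the error of either level.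

Here the gap moves by 0.5 kcal/mol and so lies beyond the 0.4 kcal/mol that eight of ten keep; and an order that cannot be called at M06-2X/def2-TZVP is called at ωB97M-V/def2-TZVP: the lower barrier is the methylsulfonyl member's.

How often such an estimate holds was counted on some computed cases of the class; for further cases it may hold less often.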